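`[CH2:8]=[N+:9]=[N-:7].CC(C)N(C)[C:4]#[N:1]>>CC(C)N(C)[C:4]1=[N:1][N:7]=[N:9][CH2:8]1`

`[CH2:8]=[N+:9]=[N-:7].CCN(C)[C:4]#[N:1]>>CCN(C)[C:4]1=[N:1][N:7]=[N:9][CH2:8]1`

Each of the two reactions drawn here, read from left to right, is a 1,3-dipolar cycloaddition of a diazo compound to a cyano group.

The single change between the two structures lies on the amine nitrogen of the cyano compound: the isopropyl member carries an isopropyl group there, the ethyl member an ethyl group. Everything else in the two drawings is identical. That nitrogen also bears a methyl group and is bonded to C4, the carbon of the cyano group. The changed group therefore sits on the neighbour of a reacting atom and is itself one atom removed from C4. The other partner in both members is diazomethane, a chain of three atoms: the methylene carbon C8, the central N9 with a formal positive charge, and the end atom N7 with a formal negative charge. In the cyano group, C4 is triple-bonded to N1. In both members two bonds form, C8-C4 and N7-N1, and no bond breaks outright. C8-N9 drops to a single bond, and C4-N1 drops to a double bond. Each product is a neutral ring of five atoms, C4, N1, N7, N9 and C8, with double bonds between C4 and N1 and between N7 and N9. The amine nitrogen stands outside the ring on C4, with its methyl group and its isopropyl or ethyl group.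

No structure is optimised anew in the solvent model: the geometries are the gas-phase ones; the barriers are given in electronic energy, all of them at B3LYP-D3(BJ)/def2-SVP; gaps of 1.0 kcal/mol or less are left uncalled; both members' barriers are counted from the separated molecules.

In the gas phase the barrier is 18.7 kcal/mol for the isopropyl member and 18.1 kcal/mol for the ethyl member: 0.6 kcal/mol apart, and so too close to call.

In a conductor-like polarizable continuum model of acetonitrile the calculation gives 19.0 kcal/mol for the isopropyl member and 17.9 kcal/mol for the ethyl member; between the two lies a gap of 1.1 kcal/mol, the ethyl member being the lower.

The change from the gas phase to the conductor-like model of acetonitrile moves the isopropyl member's barrier by +0.3 kcal/mol and the ethyl member's by -0.2 kcal/mol; taken as the ethyl member's barrier less the isopropyl member's, the gap is -0.6 kcal/mol in the gas phase and -1.1 kcal/mol in the conductor-like model of acetonitrile, a move of 0.5 kcal/mol.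

Among 32 counted pairs that 31 reactions of the class form, the sizes of the moves have these medians: 0.9 kcal/mol for a barrier, 1.0 kcal/mol for a gap; for eight of ten gaps the move is 2.3 kcal/mol or less; the order that is called in the gas phase, in 23 pairs, stands in the conductor-like model of acetonitrile in 20, is turned round in none and is too close to call in 3; this pair is one of those counted.

With a further pair of the class in view, the estimate of the gap in the conductor-like model of acetonitrile is the gap in the gas phase, to within 2.3 kcal/mol in eight cases of ten; a barrier by itself moves by 0.9 kcal/mol in the median, no further than a gap (1.0 kcal/mol); how true the continuum model is lies outside these numbers.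

With 0.5 kcal/mol, the move of this pair's gap lies within the allowance of 2.3 kcal/mol; the order of the two is too close to call in the gas phase and called in the conductor-like model of acetonitrile, with the ethyl member the lower.

How often such an estimate holds was counted on some computed cases of the class; for further cases it may hold less often.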